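`C[CH:8]=[N+:3]=[N-:6].Clc1cccc(C[C:1]#[CH:5])c1`

The ring in which the bonds change has five atoms, C8, N3 and N6 from one molecule and C1 and C5 from the other: `C[CH:8]=[N+:3]=[N-:6].Clc1cccc(C[C:1]#[CH:5])c1>>C[C@@H:8]1[N:3]=[N:6][CH:5]=[C:1]1Cc1cccc(Cl)c1`. One molecule is diazoethane, a chain of three atoms. C8 carries a methyl group and one hydrogen and is double-bonded to N3, which is drawn with a positive charge, while N6 at the end of the chain is drawn with a negative charge. The other molecule is an alkyne. C5 at its end carries one hydrogen, and C1 carries a methylene group, which joins a benzene ring with a chlorine atom meta to that methylene. Two bonds form: C8-C1 closes at one end of the chain and N6-C5 closes at the other. C8-N3 drops to a single bond, and C1-C5 goes from a triple to a double bond. The new five-membered ring has lost both formal charges. C8 in it is a saturated stereocentre, and C1 and C5 are the two alkene carbons.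

44 reactions that we have computed ourselves make up a card (a summary in numbers, counted over reactions of one class) of this reaction's class: each is, as drawn, a 1,3-dipolar cycloaddition of a diazo compound to an alkyne; they all pair a diazo compound with a terminal alkyne; of each the card counts the path that bonds the substituted carbon of the alkyne to the carbon end of the dipole. Energies are electronic energies at ωB97M-V/def2-TZVP//B3LYP-D3(BJ)/def2-SVP in the gas phase; a barrier counts from the separated molecules. On the card the middle eight tenths of the barriers run from 12.3 kcal/mol to 18.8 kcal/mol, around a median of 15.3 kcal/mol. The card's test on itself: each member is left out in turn and given the median of the others; the mean absolute error is 2.6 kcal/mol, and 55% of the estimates lie within two kcal/mol. The other members' median gives this reaction 15.6 kcal/mol. For this reaction the calculation gives a barrier of 13.9 kcal/mol. The range of eight in ten of the card's barriers has this one inside it. At 1.7 kcal/mol too high, the estimate's miss is smaller than the card's mean error of 2.6 kcal/mol. At the saddle point, the card has C8-C1 between 2.24 Å and 2.34 Å in eight of ten reactions and estimates 2.27 Å; calculated: 2.27 Å; the card has N6-C5 between 2.12 Å and 2.33 Å in eight of ten reactions and estimates 2.30 Å; calculated: 2.31 Å.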